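`N#C[C:6]([CH:3]=[CH2:5])=[CH2:1].C[C:9](c1ccccc1)=[S:2]>>C[C@@:9]1(c2ccccc2)[CH2:5][CH:3]=[C:6](C#N)[CH2:1][S:2]1`

`C[C:6]([CH:3]=[CH2:5])=[CH2:1].C[C:9](c1ccccc1)=[S:2]>>C[C:6]1=[CH:3][CH2:5][C@@:9](C)(c2ccccc2)[S:2][CH2:1]1`

Read from left to right, both reactions drawn here are of one class: each is a hetero-Diels-Alder reaction of a diene with a thiocarbonyl compound.

Both the cyano member and the methyl member use one thiocarbonyl compound, in which C9 is double-bonded to S2 and also carries a methyl group and a phenyl ring. Both also use a diene with the carbon chain C1, C6, C3, C5: double bonds join C1 to C6 and C3 to C5, a single bond joins C3 to C6, and C1 and C5 are methylene ends. Two bonds form in each reaction, C5-C9 and C1-S2. Sulfur therefore ends up on the diene terminus attached to C6, and C9 on the terminus attached to C3. C9-S2 drops to a single bond, as do C5-C3 and C6-C1, while C3-C6 rises to a double bond.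

The one group that is changed sits on C6, an inner carbon of the diene: the cyano member carries a cyano group there, and the methyl member carries a methyl group. C6 is bonded directly to C1, an atom that gains a new bond, and lies two bonds from C5. Each product is a six-membered ring of S2, C1, C6, C3, C5 and C9 with one sulfur atom. Its ring double bond is C3-C6, the changed group stays on C6, and C9 bears the methyl group and the phenyl ring as a stereocentre.

At 1.0 kcal/mol or less a gap counts as too close to call; both members' barriers are counted from the separated molecules; the barriers are given at B3LYP-D3(BJ)/def2-SVP, in the gas phase, all of them; both kinds of energy are computed on one set of geometries, optimised at B3LYP-D3(BJ)/def2-SVP, with the harmonic frequencies from there; zero-point-corrected means that the zero-point energy of the harmonic vibrations is added to the electronic energy.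

The barriers in electronic energy are 5.1 kcal/mol for the cyano member and 7.7 kcal/mol for the methyl member; the cyano member's is the lower by 2.6 kcal/mol.

In the zero-point-corrected energy, the cyano member has a barrier of 6.1 kcal/mol and the methyl member one of 8.6 kcal/mol: the two lie 2.5 kcal/mol apart, and the cyano member has the lower barrier.

From electronic energy to the zero-point-corrected energy the cyano member's barrier moves by +1.0 kcal/mol and the methyl member's by +0.9 kcal/mol; the gap between the two, counted as the methyl member's barrier less the cyano member's, changes from +2.6 kcal/mol to +2.5 kcal/mol, by 0.1 kcal/mol.

With 80 pairs of 107 reactions of this class counted, a barrier's move has a median size of 1.3 kcal/mol, a gap's move one of 0.1 kcal/mol, and eight of ten gaps move by no more than 0.3 kcal/mol; 57 of the pairs have a gap that is called in electronic energy: in the zero-point-corrected energy the order is kept in 57 of these, turned round in none and too close to call in none; this pair is one of those counted.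

When a further pair of the class is taken up, what the gap is in electronic energy serves as the estimate in the zero-point-corrected energy, and eight of ten stay within 0.3 kcal/mol of that; against a gap's 0.1 kcal/mol, a barrier's own median move is 1.3 kcal/mol: twice as much or more; what is counted is what the change of the kind of energy does to a pair's gap, not the error of the harmonic treatment.

With 0.1 kcal/mol, the move of this pair's gap lies within the allowance of 0.3 kcal/mol; the pair's order holds: the cyano member has the lower barrier in electronic energy and in the zero-point-corrected energy.

How often such an estimate holds was counted on some computed cases of the class; for further cases it may hold less often.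

B3LYP-D3(BJ)/def2-SVP puts the electronic barriers too low: on the same geometries ωB97M-V/def2-TZVP gives 13.2 kcal/mol for the cyano member and 14.0 kcal/mol for the methyl member. By those values the two barriers are too close to rank. With zero-point energy, by the same corrections as above, they become 14.2 kcal/mol for the cyano member and 14.9 kcal/mol for the methyl member, so there the two barriers are too close to rank.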